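`COCC(C)(C)[c:4]1[n:2][s:3][c:9](=O)[o:6]1`

The bonds to look at are C4-O6 and S3-C9, both of which have to be broken, in `COCC(C)(C)[c:4]1[n:2][s:3][c:9](=O)[o:6]1>>COCC(C)(C)[C:4]#[N+:2][S-:3].O=[C:9]=[O:6]`.

The step drawn here, read from left to right, is a loss of carbon dioxide from a 1,3,4-oxathiazol-2-one to a nitrile sulfide.

The starting material, `COCC(C)(C)[c:4]1[n:2][s:3][c:9](=O)[o:6]1`, is a five-membered ring made up of two carbons, one nitrogen, one sulfur and one oxygen. Its ring atoms run in the order C4, N2, S3, C9, O6. C9 carries a carbonyl oxygen outside the ring. C4 carries the side chain, a carbon with two methyl groups and a methoxymethyl group on it. The two bonds to be broken are the ring bonds that tie the C9 and O6 pair to the rest of the ring. No new bond joins two atoms that were unconnected in the starting material.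

The product side has two separate molecules, the nitrile sulfide `COCC(C)(C)[C:4]#[N+:2][S-:3]` and carbon dioxide `O=[C:9]=[O:6]`. In the nitrile sulfide, C4-N2 is drawn as a triple bond, and S3 is the end atom of the chain. N2 has a formal positive charge and S3 a formal negative charge, which makes the molecule neutral overall. In carbon dioxide, C9 has a double bond to O6 and another to the old carbonyl oxygen.

Both levels are run on one set of geometries, from B3LYP-D3(BJ)/def2-SVP; electronic energies in the gas phase are used throughout; a reaction energy is the difference between the separate, relaxed molecules of the two sides.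

The reaction energy of this step is 16.6 kcal/mol at B3LYP-D3(BJ)/def2-SVP, 22.7 kcal/mol at ωB97M-V/def2-TZVP: the reaction energy shifts by +6.1 kcal/mol.

Among the 261 steps counted for this class, shifts run from +6.1 kcal/mol to +9.0 kcal/mol in eight cases of ten, with a median of +7.5 kcal/mol; this step, one of those counted, lies at the lower end of that span.

As to a further step of the class, the estimate of the reaction energy at ωB97M-V/def2-TZVP is the value at B3LYP-D3(BJ)/def2-SVP plus 7.5 kcal/mol, give or take 1.5 kcal/mol, that span's farthest reach from its median; the margin tells how well the one level can stand in for the other in this class, not how accurate either is.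

This step by the rule: 16.6 kcal/mol plus 7.5 kcal/mol comes to 24.1 kcal/mol, against 22.7 kcal/mol at ωB97M-V/def2-TZVP, 1.4 kcal/mol away, inside the margin.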